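Start at the reactant end of the path, where no bond has begun to change yet, and take the step as drawn: `C[N:6]([SiH3:3])[C:1](c1cccc([N+](=O)[O-])c1)=[O:2]>>C/[N:6]=[C:1](\c1cccc([N+](=O)[O-])c1)[O:2][SiH3:3]`. The step drawn here, read from left to right, is a 1,3-shift of a silyl group from nitrogen to oxygen.

The left-hand molecule is a tertiary amide of a nitrobenzoic acid, with a silyl group as one of the substituents on the amide nitrogen. Read it atom by atom. C1 is the carbonyl carbon, and O2 is the carbonyl oxygen, double-bonded to it. C1 also carries N6 and a benzene ring. N6 has three neighbours: C1, the carbon of a methyl group, and Si3, the silicon of the silyl group. Si3 has N6 and three hydrogens around it, with no carbon group on it.

The right-hand molecule holds the same atoms, joined differently. It is a silyl imidate. Si3 sits on O2, N6 carries the methyl group and C1, and C1 carries N6, O2 and the same benzene ring.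

Now go through the changes between the two drawings. Si3-O2 forms and Si3-N6 breaks. In the drawing, N6-C1 rises to a double bond and C1-O2 drops to a single bond. Count neighbours at each reacting atom as a check. O2 starts with C1 alone and ends with C1 and Si3. N6 starts with three neighbours and ends with two. C1 has three neighbours on both sides. Si3 has a new partner on the right, and its three hydrogens stay in place.

Next, the groups around these atoms. The methyl group stays on N6 on both sides. The benzene ring stays on C1, so no carbon-carbon bond changes anywhere in the step. The ring is joined to C1 through one ring carbon, and a nitro group sits on a ring carbon meta to that one. As drawn, the nitro group has a formal positive charge on its nitrogen and a formal negative charge on one oxygen, and it looks the same on both sides of the arrow. The whole change happens inside one molecule: one species on the left, one on the right, and no second reagent.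

Counted from the minimum at the reactant end of the path, the energies are electronic, at B3LYP-D3(BJ)/def2-SVP in the gas phase; how far a bond has come is measured by the share made of its change in Wiberg bond order from end to end of the path. 12.4 kcal/mol up to the saddle point, +4.8 kcal/mol from end to end of the path. The saddle point has Si3-O2 at 1.92 Å (bond order 0.46) and Si3-N6 at 2.02 Å (bond order 0.46). The 162 steps of its class, computed alike, have a median of 52% for how far the two forming and breaking bonds have come at the saddle point, and eight of ten lie between 48% and 54%; here it is 53% on the mean: this step lies at the upper edge of that span, within a point of its end. Of these steps the half with a reaction energy of +4.6 kcal/mol or under has its saddle points at a median of 50%, the other half at 53%: 3 points apart, the less uphill half the less far along, but step by step the tie is weak (a correlation of +0.47 between reaction energy and progress; under +0.50): in this class the two halves do not part clearly; this step is of the more uphill half. Beside two other classes computed alike, from the most downhill on, each with its median reaction energy and the median of how far the bonds have come at its saddle points: 69 steps of the kind a 1,3-dipolar cycloaddition of a nitrile oxide to a nitrile: -52.6 kcal/mol, 21%; 53 steps of the kind a [2+2] cycloaddition of a ketene with an alkene to a cyclobutanone: -28.4 kcal/mol, 41%; this step's own class, 162 steps: +4.6 kcal/mol, 52%. In this step's class the bonds have come within 4 points of the class's median in eight of ten or more of the steps: so much to allow for on a next step of the class.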